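`[H]/N=[CH:8]\[C:3](=[CH:5]\OC)[NH2:4]`

Two bonds have to trade places here: C5-C8 forms and C3-C8 breaks. Written out with its labels, the step is `[H]/N=[CH:8]\[C:3](=[CH:5]\OC)[NH2:4]>>[H]/N=[CH:8]\[CH:5](OC)[C-:3]=[NH2+:4]`. In the starting material `[H]/N=[CH:8]\[C:3]([NH2:4])=[CH:5]\OC` the imine carbon C8 hangs on C3, the carbon that also carries the amino nitrogen N4 and is doubly bonded to C5, the carbon with the methoxy group. In the product `[H]/N=[CH:8]\[CH:5]([C-:3]=[NH2+:4])OC` the imine carbon has moved over to C5. As drawn, C3-C5 drops to a single bond and C3-N4 rises to a double bond, which leaves a formal negative charge on C3 and a formal positive charge on N4. At the saddle point the reacting atoms form a ring of three atoms.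

That is a shift of a whole imine group from one carbon to its neighbour, ending in a structure drawn with separated charges. How high is the climb for such a move? How much energy does the product hold above the starting material? And how much does the answer depend on the level chosen to evaluate it? The saddle point and the minima on both sides were optimised once, at B3LYP-D3(BJ)/def2-SVP, and every other level was then applied to those same structures.

A word on bookkeeping comes next: barriers are counted from the minimum at the reactant end of the path; unless something else is named they are given in electronic energy, in the gas phase, at B3LYP-D3(BJ)/def2-SVP.

On the climb, the calculation finds that, keeping the structures of the saddle point and of the minima on both sides as B3LYP-D3(BJ)/def2-SVP gave them, the barrier in electronic energy above the minimum at the reactant end of the path in the gas phase is 56.9 kcal/mol at B3LYP-D3(BJ)/def2-SVP, 57.3 kcal/mol at B3LYP/def2-SVP, 56.3 kcal/mol at M06-2X/def2-TZVP and 56.3 kcal/mol at ωB97M-V/def2-TZVP.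

Now to the energy of the product against the starting material. The geometry's own level gives a reaction energy in electronic energy between the minima at the two ends of the path at B3LYP-D3(BJ)/def2-SVP in the gas phase that comes to 36.5 kcal/mol. Leaving out the dispersion term, the calculation gives a reaction energy in electronic energy between the minima at the two ends of the path at B3LYP/def2-SVP//B3LYP-D3(BJ)/def2-SVP in the gas phase that comes to 37.2 kcal/mol. Next in line, the calculation gives a reaction energy in electronic energy between the minima at the two ends of the path at M06-2X/def2-TZVP//B3LYP-D3(BJ)/def2-SVP in the gas phase that comes to 35.1 kcal/mol. For the remaining level the calculation gives a reaction energy in electronic energy between the minima at the two ends of the path at ωB97M-V/def2-TZVP//B3LYP-D3(BJ)/def2-SVP in the gas phase that comes to 32.6 kcal/mol.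

What remains is how the barrier moves against the geometry's own level. On the dispersion term, the calculation finds that at B3LYP-D3(BJ)/def2-SVP, in electronic energy, the D3(BJ) dispersion term moves the barrier, counted from the minimum at the reactant end of the path, by 0.4 kcal/mol, which counts as about the same. In electronic energy in the gas phase, the change from B3LYP-D3(BJ)/def2-SVP to M06-2X/def2-TZVP//B3LYP-D3(BJ)/def2-SVP moves the barrier, counted from the minimum at the reactant end of the path, by 0.5 kcal/mol, which counts as about the same. In electronic energy in the gas phase, the change from B3LYP-D3(BJ)/def2-SVP to ωB97M-V/def2-TZVP//B3LYP-D3(BJ)/def2-SVP moves the barrier, counted from the minimum at the reactant end of the path, by 0.6 kcal/mol, which counts as about the same.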